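Which bonds have to be made and broken in `Clc1ccc(/[CH:2]=[CH:9]/[CH2:6][N:5]=[N+:8]=[N-:1])cc1>>Clc1ccc([C@@H:2]([N:1]=[N+:8]=[N-:5])[CH:9]=[CH2:6])cc1`?

The step drawn here, read from left to right, is a [3,3]-sigmatropic shift of an allylic azide (Winstein rearrangement).

N1-C2 forms and N5-C6 breaks. Those are the two sigma bonds that separate the two drawings, one new on the product side and one gone from it.

What is the molecule on the left? It is an open chain attached to a benzene ring that carries chlorine para to the chain. C2 bears that ring and is joined to C9 by a trans double bond. C6 is a methylene carbon, and it holds the azide through N5. Within the azide, N8 bears a formal positive charge and N1, at the end of the group, a formal negative charge.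

What is the molecule on the right? It is an isomer of the first. The azide stands on C2 through N1, and C2 is drawn as a stereocentre of one configuration. C6 is now a terminal methylene carbon.

What answers in the carbon chain? C9-C2 drops to a single bond, and C6-C9 rises to a double bond.

What answers in the azide? The formal negative charge stands on N5 in the product, and N5 is now the end of the group.

Each reaction energy is the difference between the reactant and the product, each at its lowest located minimum: what the product side has, less what the reactant side has; throughout this class one molecule becomes another; a single level serves throughout, B3LYP-D3(BJ)/def2-SVP in the gas phase, for geometries and harmonic frequencies too.

For this step the calculation gives a reaction energy of 4.5 kcal/mol in electronic energy and of 4.0 kcal/mol with zero-point energy: its correction is -0.5 kcal/mol.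

With the count of molecules unchanged no vibration is won from free motion or lost to it; each vibration holds zero-point energy even at absolute zero, and the correction comes from how stiff the vibrations are on either side.

Taking every class together, over 14,077 computed steps in which one molecule becomes another, none larger than 26 non-hydrogen atoms, around a median of 0.0 kcal/mol, four in five of the corrections lie from -0.9 kcal/mol to +1.8 kcal/mol; for a step whose class is not counted, that gives: the electronic reaction energy as it stands, margin 1.8 kcal/mol.

Within the class, over 108 counted steps, the correction has its median at -0.5 kcal/mol; -0.9 kcal/mol to -0.3 kcal/mol holds four of five; this step's own correction lies inside that range.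

The reaction energy with zero-point energy of a further step of this class is estimated by its electronic reaction energy less 0.5 kcal/mol, the margin being 0.4 kcal/mol, that range's farthest reach from its median; such a margin covers the correction alone and says nothing of how accurate either reaction energy is.

This step by the coarser rule: 4.5 kcal/mol unchanged, against 4.0 kcal/mol from the calculation, a gap of 0.5 kcal/mol, inside that rule's margin of 1.8 kcal/mol.

With the class's median, 4.5 kcal/mol less 0.5 kcal/mol, the estimate for this step, 4.0 kcal/mol, meets the computed value to the tenth; on this step the class's rule is the closer of the two.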